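Notes to self, reading the drawing. The first partner is `c1ccc([C:1]#[N+:9][S-:4])cc1`: a phenyl ring sits on C1, C1 is triple-bonded to N9, and N9 carries S4. N9 is drawn with a plus charge and S4 with a minus charge. The second partner is `FC(F)(F)C[C:2]#[CH:8]`, a terminal alkyne. C8 carries a hydrogen, and C2 carries a methylene group, which in turn carries the trifluoromethyl group.

The whole step as drawn: `c1ccc([C:1]#[N+:9][S-:4])cc1.FC(F)(F)C[C:2]#[CH:8]>>FC(F)(F)C[c:2]1[c:1](-c2ccccc2)[n:9][s:4][cH:8]1`. As drawn, from left to right, this step is a 1,3-dipolar cycloaddition of a nitrile sulfide to an alkyne.

Two bonds form, C1-C2 and S4-C8. C1 and S4 are the two ends of the chain C1, N9, S4, and C2 and C8 are the two ends of the alkyne, so a ring closes. Going round it: C1, N9, S4, C8, C2, and back to C1. The new ring counts five atoms. Every atom of both partners appears in the product, with nothing lost. C1 ends up bonded to N9, C2 and the phenyl ring. C2 ends up bonded to C1, C8 and the methylene group. S4 ends up bonded to N9 and C8, and C8 keeps its hydrogen. So the two ring carbons with substituents are neighbours. C1-N9 and C2-C8 are each drawn triple in the partners and as ring bonds in the product. In the product drawing, N9 and S4 carry no charge.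

Conventions for everything below: unless the sentence names something else, read every energy as electronic energy at B3LYP-D3(BJ)/def2-SVP in the gas phase and every barrier as measured from the complex of the two partners. Also, the bond orders are of Wiberg's kind, in the IAO basis.

The two contacts to watch are C1-C2 and S4-C8: once 2% of the stretch of the path in which the bonds change lies behind, the electronic energy at B3LYP-D3(BJ)/def2-SVP in the gas phase has come to 12.4 kcal/mol above the complex of the two partners; C1-C2 measures 2.67 Å (bond order 0.05), S4-C8 measures 2.85 Å (0.09).

Where does the transition state lie? The transition state lies at 25% of the stretch of the path in which the bonds change.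

How high does it stand? The calculation gives a barrier that comes to 16.4 kcal/mol in electronic energy above the complex of the two partners at B3LYP-D3(BJ)/def2-SVP in the gas phase. Right beside it stands a barrier that comes to 18.2 kcal/mol in electronic energy above the complex of the two partners at ωB97M-V/def2-TZVP//B3LYP-D3(BJ)/def2-SVP in the gas phase.

How far have the two forming bonds come at the transition state, on the measure of bond order? The two forming bonds have made 20% of their change in bond order at the transition state, on average: by that measure (under 40% early, over 60% late) it is early; where it lies on the way, in per cent of the stretch, is another measure.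

The path runs in one stage.

Look again at C1-C2 and S4-C8: once 99% of the stretch of the path in which the bonds change lies behind, the electronic energy at B3LYP-D3(BJ)/def2-SVP in the gas phase has come to 52.8 kcal/mol below the complex of the two partners; C1-C2 measures 1.48 Å (bond order 1.16), S4-C8 measures 1.85 Å (1.13).

The path goes on beyond the point at 99% of that stretch: the energy there is still 17.4 kcal/mol above the minimum at the product end of the path. The step carries a -70.2 kcal/mol reaction energy in electronic energy between the minima at the two ends of the path at B3LYP-D3(BJ)/def2-SVP in the gas phase. B3LYP-D3(BJ)/def2-SVP puts this step's reaction energy too high: on the same geometries ωB97M-V/def2-TZVP gives -78.5 kcal/mol.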